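Same starting structure, same product, two paths: one has a chair transition state, the other a boat. I begin with what the two share. The starting structure is `COC[C:7]([CH2:5][O:8][CH:3]=[CH2:1])=[CH2:6]`, and I read it atom by atom. C1 and C3 are the two carbons of the vinyl group on O8. O8 is joined to C5, and C5 to C7. C7 carries the methoxymethyl group and also the methylene carbon C6. That gives me a chain of six atoms: C1, C3, O8, C5, C7, C6. Its two ends are C1 and C6.

Now I write out the change: `COC[C:7]([CH2:5][O:8][CH:3]=[CH2:1])=[CH2:6]>>COC[C:7](=[CH2:5])[CH2:6][CH2:1][CH:3]=[O:8]`. C1-C6 forms. O8-C5 breaks. I walk along the remaining links one at a time. C3-O8 rises to a double bond. C1-C3 drops to a single bond. C5-C7 rises to a double bond. C7-C6 drops to a single bond. C7 keeps its methoxymethyl group. The product is `[CH2:5]=[C:7]([CH2:6][CH2:1][CH:3]=[O:8])COC`, where C3 ends as an aldehyde carbon and C5 as a methylene end.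

So the bond list is one list for both paths. At each transition state the reacting atoms form a ring of six atoms. The fork lies in the name of that ring's shape alone: chair or boat. I have three questions to settle. How long are C1-C6 and O8-C5 at each saddle point? What barrier does each path have? And what sets the two saddle points apart?

I take the chair path now. Its optimised saddle point has lengths of 2.34 Å for C1-C6 and 1.90 Å for O8-C5 at the chair transition state. I turn to the boat path. Its optimised saddle point has lengths of 2.39 Å for C1-C6 and 1.93 Å for O8-C5 at the boat transition state.

Next come the heights. Barriers are counted from the reactant at its lowest located minimum; unless something else is named they are given in electronic energy, in the gas phase, at ωB97M-V/def2-TZVP//B3LYP-D3(BJ)/def2-SVP. I put the two paths on that common footing and compare them directly. Going from the chair path to the boat path raises the barrier in electronic energy above the reactant at its lowest located minimum at ωB97M-V/def2-TZVP//B3LYP-D3(BJ)/def2-SVP in the gas phase by 3.5 kcal/mol, from 33.2 kcal/mol to 36.7 kcal/mol. I write down the verdict: the chair path is favoured over the boat path, of the paths computed.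

What sets the two saddle points apart? I go back to the forming bond. C1-C6 at the chair transition state, 2.34 Å, is shorter than that bond at the boat transition state, 2.39 Å.

Now I look at the balance inside each structure, the making of one bond against the breaking of the other. The bond orders are of Wiberg's kind, in the IAO basis, at B3LYP-D3(BJ)/def2-SVP. Which of the two bonds has come further on the chair path? At the chair transition state, C1-C6 is less advanced than O8-C5. I ask the same of the boat path. At the boat transition state, C1-C6 is less advanced than O8-C5. Do the two paths differ in that balance? The two paths are about the same in the share of its change in bond order that C1-C6 has made and the share of its change in bond order that O8-C5 has made, all at the transition state. And where along the reaction do the saddle points stand? The transition state is central in both paths.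

I still have the two ends of the reaction to compare. Both paths join one reactant to one product. The reaction energy in electronic energy between the separate, relaxed molecules of the two sides at ωB97M-V/def2-TZVP//B3LYP-D3(BJ)/def2-SVP in the gas phase on the chair path, -19.0 kcal/mol, and that on the boat path, -19.0 kcal/mol, are about the same.

One more pair of barriers stands in the calculation, and I set it beside the first pair. The barrier in electronic energy above the reactant at its lowest located minimum at B3LYP-D3(BJ)/def2-SVP in the gas phase on the boat path, 30.9 kcal/mol, is higher than that on the chair path, 28.0 kcal/mol.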